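The step as drawn is `C[C:4]#[N+:2][O-:3].O=[N+]([O-])c1ccc([C:7](c2ccccc2)=[S:6])cc1>>C[C:4]1=[N:2][O:3][C@@:7](c2ccccc2)(c2ccc([N+](=O)[O-])cc2)[S:6]1`. As drawn, from left to right, this step is a 1,3-dipolar cycloaddition of a nitrile oxide to a thiocarbonyl group. The nitrile oxide carries a methyl group on C4, and that carbon is joined by a triple bond to N2, which bears a formal positive charge. O3, the end atom of this molecule, bears a formal negative charge and is bonded to N2 alone. The other partner is a diaryl thioketone: C7 is double-bonded to S6 and carries two aryl rings, a plain phenyl ring and a phenyl ring with a nitro group at the position opposite C7. S6 has no other neighbour. On the right stands one neutral molecule built from both partners, with one new ring of five atoms. C4-S6 forms, joining the nitrile oxide carbon to the sulfur, and O3-C7 forms, joining the nitrile oxide oxygen to the thiocarbonyl carbon. No atom is lost from either partner. The triple bond C4-N2 is a double bond in the product, and C4 ends with three neighbours: the methyl carbon, N2 and S6. S6-C7 drops to a single bond. The formal charges on N2 and O3 are gone. C7 now has four different neighbours, O3, S6 and the two aryl rings, and the product is drawn as one mirror-image form at that centre. The energies are electronic, in the gas phase; by reaction energy is meant the difference between the separate, relaxed molecules of the two sides; both levels are run on one set of geometries, from B3LYP-D3(BJ)/def2-SVP. This step's reaction energy is -38.5 kcal/mol at M06-2X/def2-TZVP and -43.2 kcal/mol at ωB97M-V/def2-TZVP: the reaction energy shifts by -4.7 kcal/mol. Over 71 counted steps of this class, the median shift is -3.2 kcal/mol, with eight of ten between -4.5 kcal/mol and -2.2 kcal/mol; this step, one of those counted, lies under that span. For a further step of this class, take 3.2 kcal/mol off its reaction energy at M06-2X/def2-TZVP to estimate the one at ωB97M-V/def2-TZVP, usually to within 1.3 kcal/mol (how far the span above reaches from its median); the margin is on the shift between the two levels alone, not on how accurate either level is. On this step: -38.5 kcal/mol less 3.2 kcal/mol gives -41.7 kcal/mol; at ωB97M-V/def2-TZVP the calculation gives -43.2 kcal/mol; 1.5 kcal/mol apart, outside the margin.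

How often such an estimate holds was counted on some computed cases of the class; for further cases it may hold less often.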